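The question is which bonds change in `CCC/[CH:1]=[S+:2]/[O-:8].FC(F)(F)[C:9]#[C:3]C(F)(F)F>>CCC[C@@H:1]1[S:2][O:8][C:3](C(F)(F)F)=[C:9]1C(F)(F)F`, how high the barrier is and what the transition state looks like.

The forecaster thought that the sulfine would act as a three-atom dipole over C1, S2 and O8, and that the alkyne with its two trifluoromethyl groups would be a strongly electron-poor partner.

The step drawn here, read from left to right, is a 1,3-dipolar cycloaddition of a sulfine (a thiocarbonyl oxide) to an alkyne.

Partner A is `CCC/[CH:1]=[S+:2]/[O-:8]`, which bears C1, S2 and O8, and partner B is `FC(F)(F)[C:9]#[C:3]C(F)(F)F`, which bears C3 and C9. Two bonds form, C1-C9 and O8-C3, and close a five-membered ring of C1, S2, O8, C3 and C9. As drawn, C9-C3 drops to a double bond and C1-S2 drops to a single bond.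

The forecaster reasoned that the trifluoromethyl groups would make C3 and C9 strongly electrophilic. It reasoned that the carbon end of the sulfine would be the more nucleophilic and more polarisable terminus, but was probably mistaken about the nucleophilic end, which in a sulfine is normally the oxygen. The main interaction should then be donation from the occupied orbital of the dipole into the empty orbital of the alkyne, and on the forecaster's premise it should be concentrated at C1. C1-C9 was therefore expected to be the shorter of the two new bonds at the saddle point. O8-C3 should be the longer one, since the harder oxygen end would bond to a carbon only beginning to bend away from linearity. The forecaster argued that two strong sigma bonds in place of two weak pi bonds would make the step strongly downhill. It concluded that such a step should reach its saddle point with both new bonds still long, and that the transition state would be early. The electron-poor alkyne should bring the barrier well below that of an unactivated alkyne, but the linear alkyne would have to distort and the sulfine would have to give up some delocalisation.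

Energy is the first thing to settle, and barriers are counted from the separated molecules; unless something else is named they are given in electronic energy, in the gas phase, at ωB97M-V/def2-TZVP//B3LYP-D3(BJ)/def2-SVP. The calculation divides the climb into its parts: the 8.6 kcal/mol of electronic energy to distort partner A, the 12.6 kcal/mol of electronic energy to distort partner B and the electronic interaction energy of -18.7 kcal/mol between them add up to the barrier of 2.5 kcal/mol in electronic energy above the separated molecules at B3LYP-D3(BJ)/def2-SVP in the gas phase. Comparing the two partners, the electronic distortion energy of partner A at B3LYP-D3(BJ)/def2-SVP in the gas phase, 8.6 kcal/mol, is smaller than that of partner B, 12.6 kcal/mol.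

How does a surrounding medium act on the climb? Going from the gas phase to a conductor-like polarizable continuum model of acetonitrile at B3LYP-D3(BJ)/def2-SVP, in electronic energy, raises the barrier, counted from the separated molecules, by 1.7 kcal/mol. Going from the gas phase to the SMD (solvation model based on density) continuum model of acetonitrile at B3LYP-D3(BJ)/def2-SVP, in electronic energy, raises the barrier, counted from the separated molecules, by 1.1 kcal/mol. Going from the gas phase to a conductor-like polarizable continuum model of toluene at B3LYP-D3(BJ)/def2-SVP, in electronic energy, moves the barrier, counted from the separated molecules, by 0.9 kcal/mol, which counts as about the same.

For the height of the barrier itself, the calculation compares five levels: keeping the structures of the saddle point and of the minima on both sides as B3LYP-D3(BJ)/def2-SVP gave them, the barrier in electronic energy above the separated molecules in the gas phase is 2.5 kcal/mol at B3LYP-D3(BJ)/def2-SVP, 6.1 kcal/mol at M06-2X/6-311+G(d,p), 10.7 kcal/mol at PBE0-D3(BJ)/def2-TZVP, 9.6 kcal/mol at ωB97X-D/6-311+G(d,p) and 12.5 kcal/mol at ωB97M-V/def2-TZVP. The blind forecast of 14.0 kcal/mol for the barrier in electronic energy above the separated molecules at ωB97M-V/def2-TZVP//B3LYP-D3(BJ)/def2-SVP in the gas phase lies 1.5 kcal/mol over the calculated value and counts as a hit. Over the whole step, the calculation arrives at a reaction energy of -60.1 kcal/mol in electronic energy between the separate, relaxed molecules of the two sides at ωB97M-V/def2-TZVP//B3LYP-D3(BJ)/def2-SVP in the gas phase.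

Geometry comes next. The optimised path ends with C1-C9 measuring 1.52 Å at the product end of the path, and its saddle point has C1-C9 measuring 2.39 Å at the transition state. The forecast of 2.20 Å for C1-C9 is 0.19 Å shorter than the calculated value. For the other new bond, the path ends with O8-C3 measuring 1.34 Å at the product end of the path, and the saddle point has O8-C3 measuring 2.00 Å at the transition state. The forecast of 2.50 Å for O8-C3 is 0.50 Å longer than the calculated value. The forecast that C1-C9 would be the shorter of the two new bonds at the saddle point does not hold.

The shape of the path comes next: the path runs in one stage. For the electronic structure along it, charges are IAO charges and bond orders are Wiberg bond orders in the IAO basis, at B3LYP-D3(BJ)/def2-SVP. At the saddle point, the bond order of C1-C9 at the transition state, 0.27, is smaller than that of O8-C3, 0.35. The other three changing bonds show a bond order of 1.42 for C1-S2 at the transition state, a bond order of 2.42 for C9-C3 and a bond order of 1.14 for S2-O8, which is drawn as a single bond on both sides and changes its order only in the calculation. On the charge side, partner A has given up 0.13 e of charge at the transition state, and partner B has taken up 0.13 e of charge at the transition state.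

Progress along each new bond can be read from the same bond orders. C1-C9 stands at 26% of its change in bond order at the transition state, and O8-C3 stands at 30% of its change in bond order. The two forming bonds have made 28% of their change in bond order on average. At the transition state, O8-C3 and C1-C9 are about equally far along, with a synchronicity of 0.93 at the transition state. The blind forecast that the transition state would be early holds: this is an early transition state.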